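The reaction as drawn is `[CH:3]#[N+:8][S-:6].C[C:5](C)=[CH:7]c1ccc(Br)cc1>>C[C:5]1(C)[CH:3]=[N:8][S:6][C@@H:7]1c1ccc(Br)cc1`.

As drawn, from left to right, this step is a 1,3-dipolar cycloaddition of a nitrile sulfide to an alkene.

Which groups sit at the reacting atoms? In the nitrile sulfide `[CH:3]#[N+:8][S-:6]`, C3 carries one hydrogen and a triple bond to N8, and N8 carries S6. The drawing puts a formal positive charge on N8 and a formal negative charge on S6. These three atoms make an open chain with C3 and S6 at its ends, and the hydrogen on C3 is the one atom outside that chain. In the alkene `C[C:5](C)=[CH:7]c1ccc(Br)cc1`, C5 bears two methyl groups. C7 bears one hydrogen and a phenyl ring, and that ring carries bromine para to C7.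

Which end of the chain meets which alkene carbon? The labels settle this: C3 joins C5, the carbon with the two methyl groups, and S6 joins C7, the carbon with the aryl group. Two bonds form in the same step: C3-C5 and S6-C7.

What becomes of the multiple bonds? C5-C7 drops to a single bond. C3-N8, triple in the nitrile sulfide, is drawn as a double bond in the product.

What is new in the product `C[C:5]1(C)[CH:3]=[N:8][S:6][C@@H:7]1c1ccc(Br)cc1`? It is a neutral molecule with a five-membered ring that holds sulfur and nitrogen as neighbours. C5 now bears four carbon atoms, C7 bears sulfur, hydrogen and the aryl group with a defined configuration, and C3 keeps its hydrogen.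

Both barriers are electronic energies in the gas phase, counted from the separated molecules, on geometries from B3LYP-D3(BJ)/def2-SVP. At B3LYP-D3(BJ)/def2-SVP this step's barrier is 6.1 kcal/mol, at B3LYP-D3(BJ)/def2-TZVP 8.5 kcal/mol: a move by +2.4 kcal/mol. Its class, 453 steps computed alike, has a median of +3.0 kcal/mol for that change, with eight of ten from +2.2 kcal/mol to +4.1 kcal/mol: this step lies inside that span. The barrier at B3LYP-D3(BJ)/def2-SVP with the class's median added came within 1.1 kcal/mol of the barrier at B3LYP-D3(BJ)/def2-TZVP in eight of ten or more of these steps: allow for as much on a next step of the class. For this step too the sum came within the allowance: 9.1 kcal/mol, 0.6 kcal/mol from its barrier at B3LYP-D3(BJ)/def2-TZVP.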